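`C/[N+:5]([CH2-:4])=[CH:7]/C#N.C/[CH:8]=[CH:9]/[N+](=O)[O-]>>C[N:5]1[CH2:4][C@@H:8](C)[C@H:9]([N+](=O)[O-])[C@@H:7]1C#N`

`C/[N+:5]([CH2-:4])=[CH:7]/C#N.C/[CH:8]=[CH:9]/C=O>>C[N:5]1[CH2:4][C@@H:8](C)[C@H:9](C=O)[C@@H:7]1C#N`

One class holds both reactions shown: taken from left to right as drawn, either one is a 1,3-dipolar cycloaddition of an azomethine ylide to an alkene.

One group separates the two structures: the nitro member has a nitro group on C9 where the formyl member has a formyl group. In each member the left-hand side holds two molecules. One is an azomethine ylide, shared by both members: N5 carries a methyl group, the methylene end C4 and a double bond to C7, and C7 carries a cyano group. The other is an alkene with the double bond C9-C8, a methyl group on C8 and the changed group on C9. The right-hand side of each member is one molecule with a five-membered ring. That ring runs N5, C4, C8, C9, C7. It has two new bonds, C7-C9 and C4-C8. C9-C8 drops to a single bond, and the double bond between the nitrogen and the cyano-bearing carbon is a single bond on the right-hand side too. No bond is lost outright. The positive charge on N5 and the negative charge on C4 are gone. On the left-hand side the changed group stands directly on C9, an atom whose bonds change. On the right-hand side it stands on that same atom, now a ring carbon joined to C7 by a new bond.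

Both reaction energies are defined alike: the difference between the separate, relaxed molecules of the two sides, with the left-hand side subtracted; the four numbers rest on the structures optimised in the gas phase; the level B3LYP-D3(BJ)/def2-SVP and electronic energy are common to the four reaction energies; lower means more negative or less positive, and a lower member is named only where the two differ by more than 1.0 kcal/mol.

In the gas phase, -54.4 kcal/mol is computed as the reaction energy of the nitro member, -50.6 kcal/mol as that of the formyl member; the two differ by 3.8 kcal/mol, with the nitro member the lower.

The nitro member's reaction energy in a conductor-like polarizable continuum model of acetonitrile amounts to -48.1 kcal/mol, the formyl member's to -44.5 kcal/mol, so that the nitro member lies 3.6 kcal/mol lower.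

The formyl member's reaction energy less the nitro member's equals the energy of an exchange on paper, in which the formyl member's reaction runs forwards and the nitro member's backwards.

The step from the gas phase to the conductor-like model of acetonitrile changes the reaction energy of the nitro member by +6.3 kcal/mol and that of the formyl member by +6.1 kcal/mol; with its sign, the difference is +3.8 kcal/mol before and +3.6 kcal/mol after the change, 0.2 kcal/mol apart.

For this class the count runs over 381 pairs, which draw on 354 reactions: the median shift of a reaction energy is 4.3 kcal/mol in size, the median change of a difference 0.5 kcal/mol; eight in ten differences change by 1.0 kcal/mol or less; for the 298 pairs that can be ranked in the gas phase, the ranking in the conductor-like model of acetonitrile is the same in 280, reversed in none and too close to call in 18; this pair is part of that count.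

For a pair of the class that was not counted, the difference in the gas phase serves as the estimate in the conductor-like model of acetonitrile, to within 1.0 kcal/mol eight times out of ten; in 280 of the 298 ranked pairs the lower member stays the same; the 0.5 kcal/mol of a difference compares with 4.3 kcal/mol for a reaction energy on its own: at least double; what is measured is the change of medium, not the error of the continuum model.

This pair's own difference changes by 0.2 kcal/mol between the two settings, within the rule's 1.0 kcal/mol; in the gas phase as in the conductor-like model of acetonitrile, the lower reaction energy belongs to the nitro member.

How often such an estimate holds was counted on some computed cases of the class; for further cases it may hold less often.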